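How does the step `C[N:7]1[C:8](=[O:3])[C:2](=O)[C:6](Cl)=[C:4]1c1ccc([N+](=O)[O-])cc1>>C/[N:7]=[C:4](\c1ccc([N+](=O)[O-])cc1)[C:6](Cl)=[C:2]=O.[C-:8]#[O+:3]` run from the reactant end of its path to the product end, and how high is its barrier?

As drawn, no bond between separate atoms has to be made, and two bonds have to be broken: N7-C8 and C8-C2. As drawn, from left to right, this step is a loss of carbon monoxide from a pyrrole-2,3-dione to an imidoylketene. The step as drawn splits one molecule into two.

The reactant `C[N:7]1[C:8](=[O:3])[C:2](=O)[C:6](Cl)=[C:4]1c1ccc([N+](=O)[O-])cc1` is a five-membered ring. N7 carries the methyl group and is bonded to C8 and C4. C8 carries O3 as a carbonyl oxygen and is bonded to C2, which carries a second carbonyl oxygen. The two carbonyl groups stand on neighbouring ring atoms, C8 and C2. C2 is bonded to C6, which bears the chlorine and stands in a double bond to C4. C4 bears the benzene ring with the nitro group.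

Both bonds to be broken end at C8, so C8 leaves the ring with O3 as `[C-:8]#[O+:3]`. C8-O3 rises to a triple bond. What remains is the open chain `C/[N:7]=[C:4](/[C:6](Cl)=[C:2]=O)c1ccc([N+](=O)[O-])cc1`, with N7, C4, C6 and C2 in a row and the second oxygen on C2. In that chain N7-C4 rises to a double bond, C2-C6 rises to a double bond and C6-C4 drops to a single bond. The methyl group stays on N7. C6 and C4 keep the chlorine and the ring with the nitro group. The carbon C2 ends with two double bonds, one to C6 and one to its oxygen.

Barriers are counted from the minimum at the reactant end of the path; unless something else is named they are given in electronic energy, in the gas phase, at B3LYP-D3(BJ)/def2-SVP. Throughout, by bond order is meant the Wiberg bond order in the IAO basis. The atom to watch is C8, bonded to both N7 and C2. At C8, 1% into the stretch of the path in which the bonds change, the electronic energy at B3LYP-D3(BJ)/def2-SVP in the gas phase stands at 10.0 kcal/mol above the minimum at the reactant end of the path; N7-C8 is 1.42 Å long (bond order 1.08), C8-C2 is 1.69 Å long (0.79).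

Where does the transition state lie? The transition state lies at 60% of the stretch of the path in which the bonds change. How high does it stand? The calculation gives a barrier in electronic energy above the minimum at the reactant end of the path at B3LYP-D3(BJ)/def2-SVP in the gas phase that comes to 49.7 kcal/mol. Beside it stands a barrier in electronic energy above the minimum at the reactant end of the path at ωB97M-V/def2-TZVP//B3LYP-D3(BJ)/def2-SVP in the gas phase that comes to 46.6 kcal/mol. How far have the bond changes come at that transition state? Judged by how far the bond changes have come at the transition state, 76% on average (under 40% early, over 60% late), the transition state is late; the per cent of the stretch says where it lies on the way, which is another measure. The path has a single stage.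

C8 is again the atom to watch. Around C8, 99% into the stretch of the path in which the bonds change, the electronic energy at B3LYP-D3(BJ)/def2-SVP in the gas phase stands at 46.0 kcal/mol above the minimum at the reactant end of the path; N7-C8 is 2.54 Å long (bond order 0.10), C8-C2 is 2.78 Å long (0.03). At 99% of that stretch the path is not yet at its end: the energy there lies 4.2 kcal/mol above the minimum at the product end of the path. Computed for the step is a reaction energy of 41.8 kcal/mol in electronic energy between the minima at the two ends of the path at B3LYP-D3(BJ)/def2-SVP in the gas phase. On the same geometries the more reliable ωB97M-V/def2-TZVP gives this step a reaction energy of +32.9 kcal/mol.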